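`O=[C:8]1[C@@H:11]2[C:2](c3ccccc3)=[CH:9][C@H:1]([O:3]1)[CH:10]=[C:5]2CO`

How far along its path does the saddle point of this step lie, and where does that place the step among the steps of its class?

Read off the drawing, the reactant carries a phenyl group on C2 and a hydroxymethyl group on C5, and the reaction that takes it to its two products is `O=[C:8]1[C@@H:11]2[C:2](c3ccccc3)=[CH:9][C@H:1]([O:3]1)[CH:10]=[C:5]2CO>>O=[C:8]=[O:3].OC[c:5]1[cH:11][c:2](-c2ccccc2)[cH:9][cH:1][cH:10]1`. As drawn, from left to right, this step is a retro-Diels-Alder loss of carbon dioxide from the bicyclic adduct of a 2-pyrone and an alkyne.

The reactant is a bicycle whose bridgehead carbons are C11 and C1. Three bridges of two atoms each join them: the carbonyl carbon C8 with the ring oxygen O3, the alkene carbons C2 and C9, and the alkene carbons C5 and C10. C8 bears the carbonyl oxygen outside the ring and is bonded to O3 and C11. C11 carries one hydrogen and is bonded to C8, C2 and C5. The phenyl group on C2 and the hydroxymethyl group on C5 therefore stand one atom away from the reacting carbon C11, on either side of it. C1 carries one hydrogen and is bonded to O3, C9 and C10. C9 and C10 each carry one hydrogen and no other group, so the neighbours of C1 are bare. Both bridgeheads are drawn as stereocentres, and neither product has one. No species in the step bears a formal charge.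

Two bonds break in this step: C11-C8 and C1-O3. No new bond between two separate atoms appears in the drawing. The bridge of C8 and O3 leaves as carbon dioxide, and in that molecule O3-C8 rises to a double bond, so C8 ends with a double bond to each oxygen. The carbons C11, C2, C9, C1, C10 and C5 stay in one ring, which is the benzene ring of the second product. C2-C9 and C5-C10, drawn as double bonds in the reactant, become bonds of that benzene ring, and so do C11-C2, C11-C5, C9-C1 and C1-C10, drawn as single bonds there. C2 keeps the phenyl group and C5 keeps the hydroxymethyl group, with C11 between them, so the two groups stand meta to each other on the ring. C11, C9, C1 and C10 each keep their one hydrogen.

Counted from the minimum at the reactant end of the path, the energies are electronic, at B3LYP-D3(BJ)/def2-SVP in the gas phase; how far a bond has come is measured by the share made of its change in Wiberg bond order from end to end of the path. This step's barrier is 11.4 kcal/mol and its reaction energy -53.3 kcal/mol. At the saddle point C11-C8 measures 1.68 Å (bond order 0.72) and C1-O3 measures 1.93 Å (bond order 0.46). The 372 steps of its class, computed alike, have a median of 39% for how far the two breaking bonds have come at the saddle point, and eight of ten lie between 36% and 41%; here it is 34% on the mean: this step lies under the lower end of that span. Halved at the median of their reaction energies, -53.4 kcal/mol, these steps show a median of 39% at the saddle points of the more downhill half and of 39% in the other half: within a point of each other: in this class the two halves do not part; this step is of the less downhill half. Its class beside two others computed alike, in the order of their median reaction energies; each gives that median and the median of how far the bonds have come at the saddle points: this step's own class, 372 steps: -53.4 kcal/mol, 39%; 195 steps of the kind a rearrangement of an isocyanide to a nitrile: -19.3 kcal/mol, 61%; 54 steps of the kind a [2+2] cycloreversion of a 4-alkylidene beta-lactone to two ketenes: +24.5 kcal/mol, 57%. In 0 of every 100 steps of this step's class the bond that stands in C11-C8's place is further along at the saddle point than the one in C1-O3's, in 83 the other way round; in 17 the two are level or no call can be made; in this step C1-O3 is the further along. Within 3 points of the median of this step's class: there lie eight of ten or more of its steps, and so much a next step of the class has to allow for.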